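`F[B-:4](F)([CH2:1][CH:7]=[CH2:3])[N+:6](Cc1cccnc1)=[CH2:8]`

Student: When people quote "the barrier" of this step, which number do they mean?

Tutor: Take the six atoms B4, C1, C7, C3, C8 and N6, the ring in which the bonds change, in the step drawn as `F[B-:4](F)([CH2:1][CH:7]=[CH2:3])[N+:6](Cc1cccnc1)=[CH2:8]>>F[B:4](F)[N:6](Cc1cccnc1)[CH2:8][CH2:3][CH:7]=[CH2:1]`. The step drawn here, read from left to right, is a transfer of the allyl group from boron to the imine carbon within the adduct of an allylborane with an imine, over a ring of six, giving an aminoborane. On the left, B4 carries a formal negative charge and N6 a formal positive charge; on the right, both are neutral. B4 also bears two fluorine atoms and N6 a pyridylmethyl group, all outside the ring. Two bonds are drawn as changing outright: C3-C8 forms and C1-B4 breaks. In the same step, C7-C1 rises to a double bond, while C3-C7 and N6-C8 each drop to a single bond. The transition state is a chair.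

So there is one saddle point, and your question splits into several. How high does it stand above the reactant? What becomes of that height when the kind of energy changes, then the method, then the medium?

Start with the convention: unless the sentence names something else, read every energy as electronic energy at ωB97M-V/def2-TZVP on geometries from B3LYP-D3(BJ)/def2-SVP in the gas phase and every barrier as measured from the reactant at its lowest located minimum. The calculation gives the step a barrier of 9.2 kcal/mol at ωB97M-V/def2-TZVP//B3LYP-D3(BJ)/def2-SVP in the gas phase, in electronic energy, above the reactant at its lowest located minimum.

Now walk through the kinds of energy. The next one along offers a barrier of 9.7 kcal/mol at ωB97M-V/def2-TZVP//B3LYP-D3(BJ)/def2-SVP in the gas phase, in electronic energy with zero-point energy, above the reactant at its lowest located minimum. Beside it, the barrier, counted from the reactant at its lowest located minimum, moves by 0.5 kcal/mol when electronic energy with zero-point energy takes the place of electronic energy at B3LYP-D3(BJ)/def2-SVP in the gas phase: the two values count as about the same. Then comes a barrier of 8.9 kcal/mol at ωB97M-V/def2-TZVP//B3LYP-D3(BJ)/def2-SVP in the gas phase, in enthalpy, above the reactant at its lowest located minimum. The free energy of activation is the difference in Gibbs free energy between the transition state and the reactant at a stated temperature and standard state. For this step, the calculation arrives at a barrier of 11.1 kcal/mol at ωB97M-V/def2-TZVP//B3LYP-D3(BJ)/def2-SVP in the gas phase, in free energy (harmonic, 1 atm), above the reactant at its lowest located minimum. Treating the low modes differently yields a barrier of 10.7 kcal/mol at ωB97M-V/def2-TZVP//B3LYP-D3(BJ)/def2-SVP in the gas phase, in free energy (low modes after Grimme, 1 atm), above the reactant at its lowest located minimum. The standard state is the remaining choice. One entry for it is a barrier of 11.1 kcal/mol at ωB97M-V/def2-TZVP//B3LYP-D3(BJ)/def2-SVP in the gas phase, in free energy (harmonic, 1 M), above the reactant at its lowest located minimum. The other is a barrier of 10.7 kcal/mol at ωB97M-V/def2-TZVP//B3LYP-D3(BJ)/def2-SVP in the gas phase, in free energy (low modes after Grimme, 1 M), above the reactant at its lowest located minimum.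

Next, keep the structures and change the method. Level after level on the same structures (the saddle point and the minima on both sides, from B3LYP-D3(BJ)/def2-SVP), the barrier in electronic energy above the reactant at its lowest located minimum in the gas phase reads 5.5 kcal/mol at B3LYP-D3(BJ)/def2-SVP, 6.1 kcal/mol at B3LYP/6-31G(d), 3.6 kcal/mol at PBE0-D3(BJ)/def2-SVP, 8.5 kcal/mol at ωB97X-D/def2-TZVP and 9.2 kcal/mol at ωB97M-V/def2-TZVP. Take these one at a time. With B3LYP-D3(BJ)/def2-SVP as the reference, B3LYP/6-31G(d)//B3LYP-D3(BJ)/def2-SVP moves the barrier, counted from the reactant at its lowest located minimum, by no more than 0.6 kcal/mol, in electronic energy in the gas phase: the two values count as about the same. For the second hybrid functional, with B3LYP-D3(BJ)/def2-SVP as the reference, PBE0-D3(BJ)/def2-SVP//B3LYP-D3(BJ)/def2-SVP gives a barrier, counted from the reactant at its lowest located minimum, that is 1.9 kcal/mol lower, in electronic energy in the gas phase. At the triple-zeta basis, with B3LYP-D3(BJ)/def2-SVP as the reference, ωB97X-D/def2-TZVP//B3LYP-D3(BJ)/def2-SVP gives a barrier, counted from the reactant at its lowest located minimum, that is 3.0 kcal/mol higher, in electronic energy in the gas phase.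

Last comes the medium around the molecule. Going from the gas phase to a conductor-like polarizable continuum model of acetonitrile at B3LYP-D3(BJ)/def2-SVP, in electronic energy, raises the barrier, counted from the reactant at its lowest located minimum, by 2.2 kcal/mol. Beside that, going from the gas phase to the SMD (solvation model based on density) continuum model of acetonitrile at B3LYP-D3(BJ)/def2-SVP, in electronic energy, raises the barrier, counted from the reactant at its lowest located minimum, by 2.3 kcal/mol. For the remaining solvent, going from the gas phase to a conductor-like polarizable continuum model of toluene at B3LYP-D3(BJ)/def2-SVP, in electronic energy, raises the barrier, counted from the reactant at its lowest located minimum, by 1.2 kcal/mol.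

And where does the step lead? The step has a -24.7 kcal/mol reaction energy at B3LYP-D3(BJ)/def2-SVP in the gas phase, in electronic energy, between the minima at the two ends of the path. The calculation also finds a -25.3 kcal/mol reaction energy at ωB97M-V/def2-TZVP//B3LYP-D3(BJ)/def2-SVP in the gas phase, in electronic energy, between the minima at the two ends of the path.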